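Look with me at the groups in `C[N:2]1[CH:1]=[C:6](Cc2ccccc2)[C:4](=O)[C:7]1=[O:3]>>C/[N:2]=[CH:1]/[C:6](Cc1ccccc1)=[C:4]=O.[C-:7]#[O+:3]`: you find a methyl group on N2, a hydrogen on C1, a benzyl group on C6, and an oxygen doubly bonded to each of C4 and C7. As drawn, from left to right, this step is a loss of carbon monoxide from a pyrrole-2,3-dione to an imidoylketene. What does the left side hold? You have a five-membered ring of N2, C1, C6, C4 and C7, in which C4 and C7 are neighbouring carbonyl carbons, and C1 and C6 share the one carbon-carbon double bond. Which bonds must go? Two bonds break: N2-C7 and C7-C4. Both of them end at C7, and C7 departs with O3 as `[C-:7]#[O+:3]`. In that small molecule C7-O3 is a triple bond, with a formal negative charge on C7 and a formal positive charge on O3. What becomes of the other atoms? On the right you read an open chain, `C/[N:2]=[CH:1]/[C:6](=[C:4]=O)Cc1ccccc1`. N2-C1 rises to a double bond, and the methyl group on N2 is now the one other partner of that nitrogen. C6-C1 drops to a single bond. C4-C6 rises to a double bond, and C4 ends up with two double bonds, one to C6 and one to its own oxygen. A solvent model enters by single points alone, on the geometries optimised in the gas phase; each barrier stands above the reactant at its lowest located minimum; barriers are told in electronic energy, at B3LYP-D3(BJ)/def2-SVP. From the gas phase to a conductor-like polarizable continuum model of acetonitrile this step's barrier goes from 46.1 kcal/mol to 50.9 kcal/mol: the change of medium shifts the barrier by +4.8 kcal/mol. Across the 245 steps counted in this class, the same change of medium shifts the barrier by +5.1 kcal/mol in the median, and by +4.0 kcal/mol to +6.0 kcal/mol in eight of ten; this step belongs to those counted and lies within that span. Where a further step of this class comes in, the barrier in the conductor-like model of acetonitrile is estimated as the one in the gas phase plus 5.1 kcal/mol; the margin on that is 1.1 kcal/mol, the span's greatest distance from the median; the margin is on the shift alone, not on how true the continuum model is. With this step's own numbers the rule reads 46.1 kcal/mol plus 5.1 kcal/mol, or 51.2 kcal/mol, and the calculation in the conductor-like model of acetonitrile has 50.9 kcal/mol; the two lie 0.3 kcal/mol apart, inside the margin; the barrier in the gas phase, left as it is, lies 4.8 kcal/mol from the value computed in the conductor-like model of acetonitrile.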